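In the reaction `C/[CH:4]=[CH:6]/[CH:5]=[CH2:9].Fc1cccc(C[CH:3]=[O:7])c1>>C[C@@H:4]1[CH:6]=[CH:5][CH2:9][O:7][C@@H:3]1Cc1cccc(F)c1`, the carbonyl carbon C3 of the aldehyde carries one hydrogen and a methylene group, and that methylene links it to a phenyl ring with fluorine at the meta position. C4, the diene terminus bonded to C3 in the product, carries a methyl group in this member. The other terminus, C9, is an unsubstituted methylene end, and in the product it is bonded to O7, the carbonyl oxygen. The aldehyde `O=CCc1cccc(F)c1` is the same in all five members of this series, and the variation lies entirely in the diene partner. The group on C4 is trifluoromethyl in `C=C/C=C/C(F)(F)F`, hydrogen in `C=CC=C`, chloro in `C=C/C=C/Cl` and nitro in `C=C/C=C/[N+](=O)[O-]`.

All members share one change of connectivity. Two bonds form, C4-C3 and C9-O7, and at the transition state the reacting atoms C3, C4, C6, C5, C9 and O7 form a ring of six atoms. As drawn, C3-O7 drops to a single bond, C4-C6 drops to a single bond, C5-C9 drops to a single bond, and C6-C5 rises to a double bond. Each product is a six-membered ring that holds one oxygen and one carbon-carbon double bond, between C6 and C5.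

The varied group thus stands directly on a reacting atom, at the carbon end of one forming bond, and C6 and C5 separate it from the carbon end of the other. By the atom that joins the group to C4, the members fall into three sets. In the methyl and trifluoromethyl members a carbon is attached to C4, and these two differ in the three hydrogens or three fluorines on that carbon. In the hydrogen member C4 is a methylene end, like C9, and its product has one stereocentre, at C3, where the other four products have two, at C3 and C4. In the chloro and nitro members a heteroatom is attached to C4: chlorine in one, and in the other a nitrogen drawn with a positive formal charge, its neighbouring oxygens sharing one negative formal charge in the drawing.

How high is the barrier in each member, and do the members of a set stay side by side? One convention has to be in place for the answer: unless the sentence names something else, read every energy as electronic energy at ωB97M-V/def2-TZVP on geometries from B3LYP-D3(BJ)/def2-SVP in the gas phase and every barrier as measured from the separated molecules. Within the set with carbon on C4, the barrier in electronic energy above the separated molecules at ωB97M-V/def2-TZVP//B3LYP-D3(BJ)/def2-SVP in the gas phase for the trifluoromethyl member, 22.7 kcal/mol, is lower than that for the methyl member, 24.4 kcal/mol. The calculation then sets the members with hydrogen and chlorine on C4 beside each other: the barrier in electronic energy above the separated molecules at ωB97M-V/def2-TZVP//B3LYP-D3(BJ)/def2-SVP in the gas phase for the hydrogen member, 24.2 kcal/mol, and that for the chloro member, 23.5 kcal/mol, are about the same. For the nitro diene, the lowest barrier in electronic energy above the separated molecules at ωB97M-V/def2-TZVP//B3LYP-D3(BJ)/def2-SVP in the gas phase in the series is 20.7 kcal/mol, for the nitro member. Across the five dienes the calculation spans a range of 3.7 kcal/mol between the lowest and the highest value of the barrier in electronic energy above the separated molecules at ωB97M-V/def2-TZVP//B3LYP-D3(BJ)/def2-SVP in the gas phase in the series.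

Which other quantity changes from member to member along with these barriers? For everything on bonds and atoms from here on, bond orders are Wiberg bond orders in the IAO basis and charges are IAO charges, at B3LYP-D3(BJ)/def2-SVP. As to the place of the saddle point on the path, the transition state is central in all five members. How far have C4-C3 and C9-O7 come at that point? On average the two forming bonds stand at 43% of their change in bond order at the transition state of the methyl member, and on average the two forming bonds stand at 43% of their change in bond order at the transition state of the trifluoromethyl member. For the three remaining dienes, on average the two forming bonds stand at 42% of their change in bond order at the transition state of the hydrogen member; on average the two forming bonds stand at 42% of their change in bond order at the transition state of the chloro member; and on average the two forming bonds stand at 43% of their change in bond order at the transition state of the nitro member.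

How evenly do the two bonds change in each member? The calculation assigns a synchronicity of 0.88 at the transition state of the methyl member and a synchronicity of 0.91 at the transition state of the trifluoromethyl member. Beside these stand a synchronicity of 0.83 at the transition state of the hydrogen member, a synchronicity of 0.91 at the transition state of the chloro member and a synchronicity of 0.98 at the transition state of the nitro member.

C4-C3 is the new bond that carries the varied group at one end. How long is it at the saddle point? The optimised structures have a C4-C3 distance of 2.05 Å at the transition state of the methyl member and a C4-C3 distance of 2.08 Å at the transition state of the trifluoromethyl member. The remaining three have a C4-C3 distance of 2.03 Å at the transition state of the hydrogen member, a C4-C3 distance of 2.08 Å at the transition state of the chloro member and a C4-C3 distance of 2.10 Å at the transition state of the nitro member.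

Charges are the last quantity to compare, beginning with the carbonyl atoms. The butadiene partner gives C3 with a charge of 0.17 e at the transition state of the hydrogen member and O7 with a charge of -0.46 e. The nitro diene gives C3 with a charge of 0.19 e at the transition state of the nitro member and O7 with a charge of -0.43 e. What of the atom that bears the varied group? In rising order of the charge on C4 at the transition state: the hydrogen member, -0.29 e; the trifluoromethyl member, -0.22 e; the chloro member, -0.17 e; the methyl member, -0.13 e, and the nitro member, -0.13 e, about the same. Does the barrier go along with the charge on C4 at the transition state?

Among the five members, in four of the five pairs that differ in both, the lower barrier in electronic energy above the separated molecules at ωB97M-V/def2-TZVP//B3LYP-D3(BJ)/def2-SVP in the gas phase goes with the less negative charge on C4 at the transition state, in the other one with the more negative; in one further pair the barrier differs though that charge does not.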